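How high is the barrier for carrying the aryl rings of this molecule past each other? Let us begin at the drawing, before any energy comes up.

`[cH:10]1[c:7](-[c:3]2[c:5]([O:2]C)ccc([cH:6]2)C2CNC(c3n(nc(c3N=2)C(C)(C)C)CCCO)=O)[c:8](ccc1OC)[O:4]C`

The source of both geometries and energies is the neural network potential OrbMol v2. Start and end are drawn alike, and the only motion to follow is the turn about C7-C3.

Read the drawing outward from that bond. C7-C3 joins a pair of benzene rings. The ring holding C7 carries a further methoxy group on the carbon beyond C10. The ring holding C3 carries, on the carbon beyond C6, an imine carbon. That carbon belongs to a ring containing an amide, and this ring is fused to a pyrazole. The pyrazole bears a tert-butyl group and a propyl chain ending in a hydroxyl group. All of this sits away from the axis and travels with its ring.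

No bond forms or breaks: this is the passage of two joined aromatic rings through a common plane. Look now at the atoms flanking the moving bond. Next to the axis, C10 bears a hydrogen, C8 bears a methoxy group, C6 bears a hydrogen and C5 bears a methoxy group. O4 and O2 are the oxygens of those methoxy groups, and H6 and H10 are the ring hydrogens.

The drawing leaves some things open. Which atoms meet when the rings share a plane? How near do they come to each other? Does the axis bond or the angle at C3 give way along the path? What does the passage cost in energy?

Take the shape first, walking from the first minimum through the transition state to the second minimum. The twist about C7-C3 reads 1° at the saddle point, against about 55° in the first minimum and about 55° in the second minimum. At the transition state C8 faces C6 and C10 faces C5. The torsion angle C8-C7-C3-C5 measures -179° in the transition structure. Where C8 passes C6, O4···H6 closes to 1.90 Å in the transition structure. Where C10 passes C5, the nearest approach is H10···O2 at 1.91 Å. C7-C3 reads 1.51 Å at the saddle, against 1.49 Å in the first minimum and 1.49 Å in the second minimum. The angle C7-C3-C6 keeps the value 120° from start to end.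

The potential approximates ωB97M-V in def2-TZVPD. Now for the energies.

The scale is gas-phase electronic energy, from the first minimum. The answer to the opening question is that the passage costs a 9.3 kcal/mol barrier.

The path was followed from one initial conformer. End minus start comes to 0.2 kcal/mol, and the two count as level.

Only this passage was computed, not the one that brings C8 past C5.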